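`c1[c:8]c(OC[CH:2]=[CH2:7])c(C(NCC(O)=O)=O)nc1-c1cnccc1`

Two bonds concern us on this drawing, C7-C8 and C7-C2: `c1[c:8]c(OC[CH:2]=[CH2:7])c(C(NCC(O)=O)=O)nc1-c1cnccc1>>O1C[CH:2][CH2:7][c:8]2c1c(C(=O)NCC(O)=O)nc(-c1cnccc1)c2`. C7-C8 forms. C7-C2 becomes single. This is a six-membered ring closure by an aryl radical onto an allyl group.

Let us look at what surrounds the reacting atoms. On the left of the arrow, C8 is the carbon with the open valence. It belongs to a pyridine ring, and one of its ring neighbours bears the oxygen of the allyl ether. In that allyl group, C2 is the inner alkene carbon and C7 is the terminal methylene. The next ring carbon along carries the amide side chain, which finishes in a carboxylic acid, and a second pyridine ring hangs on the carbon beside the ring nitrogen. On the right of the arrow, C2 carries the open valence, and C7 is bonded to both C2 and C8.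

Now we ask about the saddle point. How far apart are C7 and C8 there, and how much has C7-C2 stretched? We need the alkene as our reference, and the optimised structures give C7-C2 measuring 1.32 Å at the path's start. Next come a C7-C8 distance of 2.31 Å at the saddle point and a C7-C2 distance of 1.35 Å in the transition structure. To complete the geometry, we have C7-C8 measuring 1.51 Å at the product end of the path and a C7-C2 distance of 1.48 Å at the path's product end.

How high is the climb, and where does the step finish? For the energies, barriers start from the minimum on the reactant side, in gas-phase electronic energy. Both energies and geometries are those of a neural network potential, OrbMol v2. The climb comes out as a 5.8 kcal/mol barrier. The step finishes with a -38.6 kcal/mol reaction energy between the path's two minima. The path was traced from one initial conformer. The potential imitates ωB97M-V/def2-TZVPD.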